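What does the transition state of this step look like, and how high is its barrier: `C/[N:1]=[N+:2](\C)[N-:6]C(=O)C(F)(F)F.O=[N+]([O-])[CH:4]=[CH2:7]>>C[N:1]1[N:2](C)[N:6](C(=O)C(F)(F)F)[CH2:7][C@H:4]1[N+](=O)[O-]`?

The forecaster thought that N6 should hold the bulk of the negative charge of the three-nitrogen chain, and that C7 should be the best acceptor on the alkene. Let us read the drawing slowly to see what that thought rests on. N1 carries a methyl group and a double bond to the cationic N2, which carries a second methyl group. N6 is the anionic end and bears the trifluoroacetyl group. On the alkene, C4 bears the nitro group and C7 is the methylene end. Two bonds form, N1-C4 and N6-C7. The product has a five-membered ring of three nitrogens and two carbons.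

As drawn, from left to right, this step is a 1,3-dipolar cycloaddition of an azimine to an alkene.

The forecaster reasoned that the pairing of N6 with C7 should lead. It expected N1-C4 to lag and stay long, since N1 would be a neutral nitrogen with a methyl group and C4 would develop carbanionic character. N6-C7 should be the short bond at the transition state, and N1-C4 should be the long one. The forecaster pictured the ring as only partly closed and the C4-C7 bond as only slightly stretched, so the transition state should sit early on the path. For the height, the forecaster reasoned that both sides of the pairing were strongly activated. It argued that a barrier counted from the encounter complex should have the cost of the encounter already paid.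

Now let us go to the calculation, and meet the two molecules by name. Partner A is `C/[N:1]=[N+:2](\C)[N-:6]C(=O)C(F)(F)F`, which bears N1, N2 and N6, and partner B is `[CH2:7]=[CH:4][N+](=O)[O-]`, which bears C4 and C7. The path has a single stage, and its saddle point has a single imaginary frequency of 333i cm-1.

Take the distances next. The optimised saddle point has N6-C7 measuring 1.87 Å at the transition state, and the forecast of 2.05 Å for N6-C7 is 0.18 Å longer than the calculated value. Beside it stands N1-C4 measuring 2.48 Å. The forecast of 2.45 Å for N1-C4 is 0.03 Å shorter than the calculated value and counts as a hit. For comparison, the finished ring has N6-C7 measuring 1.47 Å at the product end of the path and N1-C4 measuring 1.41 Å.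

Distances are one ruler, and bond orders are another. The bond orders are of Wiberg's kind, in the IAO basis and the charges are IAO charges, at B3LYP-D3(BJ)/def2-SVP. The two forming bonds show a bond order of 0.52 for N6-C7 at the transition state and a bond order of 0.19 for N1-C4. Inside the partners, the same point has a bond order of 1.36 for C4-C7 and a bond order of 1.51 for N1-N2. N6-C7 has covered 52% of the way to its product bond order, and N1-C4 has covered 16% of the way to its product bond order. On average the two forming bonds stand at 34% of their change in bond order, and the blind forecast that the transition state would be early holds: this is an early transition state.

What about the electrons? Partner A has given up 0.20 e of charge at the transition state, and partner B has taken up 0.20 e of charge at the transition state. The frontier orbitals stand beside that: the gap from the HOMO of partner A to the LUMO of partner B at B3LYP-D3(BJ)/def2-SVP, 4.5 eV, is smaller than the gap from the HOMO of partner B to the LUMO of partner A at B3LYP-D3(BJ)/def2-SVP, 5.4 eV.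

Energies come next, and they need one convention: unless something else is named, an energy here is a free energy (low modes after Grimme, 1 atm) at ωB97M-V/def2-TZVP on geometries from B3LYP-D3(BJ)/def2-SVP in the gas phase, and a barrier is counted from the complex of the two partners. Reaching the saddle geometry has its price in each partner: the electronic distortion energy of partner A at B3LYP-D3(BJ)/def2-SVP in the gas phase, 3.5 kcal/mol, is smaller than that of partner B, 12.4 kcal/mol. Against that stands an electronic interaction energy of -22.5 kcal/mol between the two distorted partners at the transition state at B3LYP-D3(BJ)/def2-SVP in the gas phase. The whole step carries a -25.9 kcal/mol reaction energy in free energy (low modes after Grimme, 1 atm) between the minima at the two ends of the path at ωB97M-V/def2-TZVP//B3LYP-D3(BJ)/def2-SVP in the gas phase. That leaves the height you asked about: the calculation gives a barrier of 15.0 kcal/mol in free energy (low modes after Grimme, 1 atm) above the complex of the two partners at ωB97M-V/def2-TZVP//B3LYP-D3(BJ)/def2-SVP in the gas phase, and the blind forecast of 15.0 kcal/mol for the barrier in free energy (low modes after Grimme, 1 atm) above the complex of the two partners at ωB97M-V/def2-TZVP//B3LYP-D3(BJ)/def2-SVP in the gas phase is exactly the calculated value and counts as a hit.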